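In `C[C:8]#[CH:6].C1COC([S:7][OH:2])O1>>C/[CH:8]=[CH:6]/[S@:7](C1OCCO1)=[O:2]` I have to make C8-H2 and C6-S7 and break O2-H2. That is two bonds formed and one broken. I read the partners next. In `[CH:6]#[C:8]C`, C6 is the terminal carbon and holds a hydrogen, and C8 holds the methyl group. C8-C6 is drawn as a triple bond. In `[OH:2][S:7]C1OCCO1`, S7 carries O2 and O2 carries H2. S7 is also bonded to the carbon between the two oxygens of a five-membered ring. The drawing leaves that ring untouched. On the right, in `C/[CH:8]=[CH:6]/[S@@:7](=[O:2])C1OCCO1`, S7 is bonded to C6, the former H2 is bonded to C8, and C8-C6 is drawn double. So H2 has moved from O2 to C8. The sulfur-oxygen link is drawn single on the left and double on the right. The drawing puts H2 and S7 cis across C8-C6.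

The step drawn here, read from left to right, is a syn addition of a sulfenic acid to an alkyne over five centres, giving the vinyl sulfoxide.

The saddle point and the minima on both sides were optimised at B3LYP-D3(BJ)/def2-SVP in the gas phase. Every other level here is a single point on those structures. Two questions are open. How high is the barrier? How far does that number differ from level to level? I fix the convention now: unless something else is named, an energy here is an electronic energy at B3LYP-D3(BJ)/def2-SVP in the gas phase and a barrier is counted from the separated molecules.

I take the shifts before the barriers, one at a time. For this one saddle point, going from B3LYP-D3(BJ)/def2-SVP to B3LYP-D3(BJ)/6-31G(d)//B3LYP-D3(BJ)/def2-SVP, in electronic energy in the gas phase, moves the barrier, counted from the separated molecules, by 0.4 kcal/mol: the two values count as about the same. Next, going from B3LYP-D3(BJ)/def2-SVP to PBE0-D3(BJ)/def2-TZVP//B3LYP-D3(BJ)/def2-SVP, in electronic energy in the gas phase, lowers the barrier, counted from the separated molecules, by 2.1 kcal/mol.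

Now I write the heights themselves, starting from the level of the geometry: the barrier in electronic energy above the separated molecules in the gas phase, always with the saddle point and the minima on both sides as optimised at B3LYP-D3(BJ)/def2-SVP, comes to 12.8 kcal/mol at B3LYP-D3(BJ)/def2-SVP, 12.4 kcal/mol at B3LYP-D3(BJ)/6-31G(d) and 10.7 kcal/mol at PBE0-D3(BJ)/def2-TZVP.

What about the two ends of the path, the left side of the drawing against the right? I keep the levels in the order I have used so far. I start with a -25.2 kcal/mol reaction energy in electronic energy between the separate, relaxed molecules of the two sides at B3LYP-D3(BJ)/def2-SVP in the gas phase. Next comes a -29.7 kcal/mol reaction energy in electronic energy between the separate, relaxed molecules of the two sides at B3LYP-D3(BJ)/6-31G(d)//B3LYP-D3(BJ)/def2-SVP in the gas phase. The last entry is a -34.2 kcal/mol reaction energy in electronic energy between the separate, relaxed molecules of the two sides at PBE0-D3(BJ)/def2-TZVP//B3LYP-D3(BJ)/def2-SVP in the gas phase. Outside that comparison, ωB97M-V/def2-TZVP, which benchmarks usually find more accurate, gives this step a barrier of 18.4 kcal/mol and a reaction energy of -27.7 kcal/mol on the same geometries.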